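Let's put the reaction on the board: `C[C:3]1=[CH:9]CC[CH:7]=[CH:1]1.COC(=O)C[CH:5]=[O:8]>>COC(=O)C[C@@H:5]1[C@@H:7]2CC[C@@H:9]([C:3](C)=[CH:1]2)[O:8]1`. We read the groups on the reacting atoms. C3 carries a methyl group and is joined to C9 by a double bond and to C1 by a single bond. C1 is double bonded to C7, so C9, C3, C1 and C7 make up the diene, inside a six-membered ring closed by two methylene groups. In the other molecule, C5 is the aldehyde carbon, double bonded to O8, and it carries one hydrogen and a methylene group that leads to the methyl ester.

As drawn, from left to right, this step is a hetero-Diels-Alder reaction of a diene with a heterodienophile.

Reading across the arrow, C7-C5 forms and C9-O8 forms. C1-C3 rises to a double bond. C7-C1 drops to a single bond, C3-C9 drops to a single bond, and C5-O8 drops to a single bond.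

How high should that climb be, judging from the structures alone? The forecaster reasoned that the aldehyde carbonyl would be a poor partner for a diene. It argued that no catalyst would bring the carbonyl pi bond down in energy. The forecaster thought the ring would help by locking the diene in its reactive geometry. It judged that the methyl group on C3 would make the diene richer in electrons. It expected the ester chain on C5 to help only slightly.

And the energy of the whole step? The forecaster pictured two pi bonds traded for two sigma bonds. It reasoned that the carbonyl pi bond would be strong and that the new carbon-oxygen sigma bond would repay it only in part. It also expected the bicyclic product to carry some cost in its bridged frame. The forecaster concluded that the step would run downhill, though moderately.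

Now we turn to the calculation. From here on, energies are given in electronic energy at ωB97M-V/def2-TZVP//B3LYP-D3(BJ)/def2-SVP in the gas phase and a barrier is counted from the separated molecules, unless something else is named. At the saddle point we find a barrier that comes to 24.6 kcal/mol above the separated molecules, in electronic energy at ωB97M-V/def2-TZVP//B3LYP-D3(BJ)/def2-SVP in the gas phase. The blind forecast of 27.0 kcal/mol for the barrier in electronic energy above the separated molecules at ωB97M-V/def2-TZVP//B3LYP-D3(BJ)/def2-SVP in the gas phase turned out 2.4 kcal/mol too high.

Next we keep the geometries and change the method. Level after level on the same structures (the saddle point and the minima on both sides, from B3LYP-D3(BJ)/def2-SVP), the barrier in electronic energy above the separated molecules in the gas phase reads 18.1 kcal/mol at B3LYP-D3(BJ)/def2-SVP, 17.4 kcal/mol at B3LYP-D3(BJ)/6-31G(d), 23.3 kcal/mol at M06-2X/6-311+G(d,p), 22.6 kcal/mol at ωB97X-D/def2-SVP and 24.6 kcal/mol at ωB97M-V/def2-TZVP. We begin with the same functional in another basis: with B3LYP-D3(BJ)/def2-SVP as the reference, B3LYP-D3(BJ)/6-31G(d)//B3LYP-D3(BJ)/def2-SVP moves the barrier, counted from the separated molecules, by no more than 0.7 kcal/mol, in electronic energy in the gas phase: the two values count as about the same. Then comes the second comparison: with B3LYP-D3(BJ)/def2-SVP as the reference, M06-2X/6-311+G(d,p)//B3LYP-D3(BJ)/def2-SVP gives a barrier, counted from the separated molecules, that is 5.2 kcal/mol higher, in electronic energy in the gas phase. We close this round with the third: with B3LYP-D3(BJ)/def2-SVP as the reference, ωB97X-D/def2-SVP//B3LYP-D3(BJ)/def2-SVP gives a barrier, counted from the separated molecules, that is 4.5 kcal/mol higher, in electronic energy in the gas phase.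

That leaves the place where the step leads. The path ends at a reaction energy of -16.7 kcal/mol between the minima at the two ends of the path, in electronic energy at ωB97M-V/def2-TZVP//B3LYP-D3(BJ)/def2-SVP in the gas phase. We also have a reaction energy of -12.5 kcal/mol between the minima at the two ends of the path, in electronic energy at B3LYP-D3(BJ)/def2-SVP in the gas phase. The calculation adds a reaction energy of -22.8 kcal/mol between the separate, relaxed molecules of the two sides, in electronic energy at ωB97M-V/def2-TZVP//B3LYP-D3(BJ)/def2-SVP in the gas phase. The blind forecast of -17.0 kcal/mol for the reaction energy in electronic energy between the separate, relaxed molecules of the two sides at ωB97M-V/def2-TZVP//B3LYP-D3(BJ)/def2-SVP in the gas phase turned out 5.8 kcal/mol too high.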